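`FC(F)[C@@H:3]([CH:2]=[CH2:4])[O:5][C:1]#[N:6]`

Reading the drawing from left to right, N6-C4 has to be made and O5-C3 has to be broken: `FC(F)[C@@H:3]([CH:2]=[CH2:4])[O:5][C:1]#[N:6]>>FC(F)/[CH:3]=[CH:2]/[CH2:4][N:6]=[C:1]=[O:5]`. The step drawn here, read from left to right, is a [3,3]-sigmatropic rearrangement of an allylic cyanate or thiocyanate to an isocyanate or isothiocyanate. The starting molecule is an open chain of three carbons, C3, C2 and C4, with a cyanate group on one end. C3 is a stereocentre as drawn. It carries one hydrogen, a difluoromethyl group, the oxygen O5 and the vinyl carbon C2. C2 bears one hydrogen and is double-bonded to C4, a terminal methylene end with two hydrogens. O5 links C3 to the cyano group: it has a single bond to C3 and a single bond to C1, and C1 is triple-bonded to N6. N6 carries nothing else and stands at the open end of the cyanate group. The two fluorines stay on their carbon, which is joined to C3 on both sides of the drawing. The atoms that take part are C3, C2, C4, N6, C1 and O5. At the saddle point they form a ring of six atoms. Four bonds change order in the same step. C1-O5 rises to a double bond, and N6-C1 drops from a triple to a double bond. C3-C2 rises to a double bond, and C2-C4 drops to a single bond. The product is an isocyanate: its new features are the N6-C4 bond, which puts the nitrogen on the methylene carbon C4, the chain of double bonds from N6 through C1 to O5, and a double bond between C3 and C2, drawn trans, with the difluoromethyl group on C3. On geometries from B3LYP-D3(BJ)/def2-SVP throughout: electronic energies in the gas phase, with barriers from the reactant at its lowest located minimum. -1.6 kcal/mol: by so much this step's barrier moves from B3LYP/def2-SVP, 16.0 kcal/mol, to B3LYP-D3(BJ)/def2-SVP, 14.4 kcal/mol. That move has a median of -1.8 kcal/mol in its class (165 steps computed alike) and runs from -2.7 kcal/mol to -0.8 kcal/mol in eight of ten: this step lies inside that span. Add the class's median to a barrier at B3LYP/def2-SVP: in eight of ten or more of these steps the sum lay within 1.0 kcal/mol of the barrier at B3LYP-D3(BJ)/def2-SVP; on a next step of the class allow for as much. For this step too the sum came within the allowance: 14.2 kcal/mol, 0.2 kcal/mol from its barrier at B3LYP-D3(BJ)/def2-SVP.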